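What sits at the reacting atoms? The reaction as drawn is `C/[N+:1]([O-:7])=[CH:8]/c1ccc(Cl)cc1.c1coc([C:3]#[CH:6])n1>>C[N:1]1[O:7][CH:6]=[C:3](c2ncco2)[C@H:8]1c1ccc(Cl)cc1`. In the first molecule C8 carries one hydrogen and a chlorophenyl ring, and it is double-bonded to N1. That nitrogen bears a methyl group and the oxygen O7, with a formal positive charge on N1 and a formal negative charge on O7. In the second molecule C3 carries the oxazole ring and is triple-bonded to C6, the terminal carbon with its hydrogen. As drawn, from left to right, this step is a 1,3-dipolar cycloaddition of a nitrone to an alkyne.

What has to change? Two bonds form, C8-C3 and O7-C6. The product holds a ring of five atoms: N1, O7, C6, C3 and C8. C8-N1 drops to a single bond, and the product is drawn with a double bond between C3 and C6. The two carbons with ring substituents, C3 and C8, become neighbours.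

What could be said of the cost from the structures alone? The forecaster reasoned that distorting both partners would be the price of the barrier. It expected the orbital match between the partners to offset part of that price. The forecaster thought the chlorophenyl ring would lose its conjugation with the nitrone and push the barrier up slightly. The forecaster argued that placing the two substituted carbons side by side would nudge it up further. For the reaction energy, the forecaster reasoned that trading the triple bond and the nitrone for two new sigma bonds and a ring double bond would pay off richly, and it expected the lost conjugation and the new ring to take back part of the gain.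

Any barrier needs a convention: what follows is electronic energy at ωB97M-V/def2-TZVP on geometries from B3LYP-D3(BJ)/def2-SVP in the gas phase, with each barrier counted from the separated molecules, wherever nothing else is named. How high, then, is the saddle point? The calculation gives a 9.1 kcal/mol barrier in electronic energy above the separated molecules at ωB97M-V/def2-TZVP//B3LYP-D3(BJ)/def2-SVP in the gas phase. The blind forecast of 17.0 kcal/mol for the barrier in electronic energy above the separated molecules at ωB97M-V/def2-TZVP//B3LYP-D3(BJ)/def2-SVP in the gas phase was 7.9 kcal/mol too high.

Counted from where, though? The partners also form a complex at the reactant end of the path, and from that minimum the climb comes to a 17.5 kcal/mol barrier in electronic energy above the complex of the two partners at ωB97M-V/def2-TZVP//B3LYP-D3(BJ)/def2-SVP in the gas phase. What separates the two zeros on the level of the geometries? Counted from the complex of the two partners the barrier in electronic energy at B3LYP-D3(BJ)/def2-SVP in the gas phase is 10.2 kcal/mol higher than counted from the separated molecules. Keep basis-set superposition in mind: with a double-zeta basis, partners that sit close use each other's basis functions, so the complex and the saddle point both come out a few kcal/mol too low relative to the separated molecules.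

Does the method matter once the geometries stay fixed? On the geometries optimised at B3LYP-D3(BJ)/def2-SVP, the saddle point's and those of the minima on both sides, the barrier in electronic energy above the separated molecules in the gas phase comes to 4.8 kcal/mol at B3LYP-D3(BJ)/def2-SVP, 13.9 kcal/mol at B3LYP/6-31G(d), 4.2 kcal/mol at B3LYP-D3(BJ)/6-31G(d), 10.3 kcal/mol at B3LYP-D3(BJ)/def2-TZVP and 9.1 kcal/mol at ωB97M-V/def2-TZVP. And how far does each stand from the reference? With B3LYP-D3(BJ)/def2-SVP as the reference, B3LYP/6-31G(d)//B3LYP-D3(BJ)/def2-SVP gives a barrier, counted from the separated molecules, that is 9.1 kcal/mol higher, in electronic energy in the gas phase. Next, with B3LYP-D3(BJ)/def2-SVP as the reference, B3LYP-D3(BJ)/def2-TZVP//B3LYP-D3(BJ)/def2-SVP gives a barrier, counted from the separated molecules, that is 5.5 kcal/mol higher, in electronic energy in the gas phase. With B3LYP-D3(BJ)/def2-SVP as the reference, B3LYP-D3(BJ)/6-31G(d)//B3LYP-D3(BJ)/def2-SVP moves the barrier, counted from the separated molecules, by no more than 0.6 kcal/mol, in electronic energy in the gas phase: the two values count as about the same.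

Where does the step lead? The path has a reaction energy that comes to -45.2 kcal/mol in electronic energy between the minima at the two ends of the path at ωB97M-V/def2-TZVP//B3LYP-D3(BJ)/def2-SVP in the gas phase. The same path also has a reaction energy that comes to -41.0 kcal/mol in electronic energy between the minima at the two ends of the path at B3LYP-D3(BJ)/def2-SVP in the gas phase. The two sides have a reaction energy that comes to -53.5 kcal/mol in electronic energy between the separate, relaxed molecules of the two sides at ωB97M-V/def2-TZVP//B3LYP-D3(BJ)/def2-SVP in the gas phase. The blind forecast of -43.0 kcal/mol for the reaction energy in electronic energy between the separate, relaxed molecules of the two sides at ωB97M-V/def2-TZVP//B3LYP-D3(BJ)/def2-SVP in the gas phase was 10.5 kcal/mol too high.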